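Let us start with what stands on the board. The reactant `[CH2:6]=[CH:5][C:3]#[C:7][NH2:8]` is a chain: an amino group, N8, sits on C7, C7 is triply bonded to C3, and C3 carries a vinyl group made of C5 and the terminal methylene C6. In the labelled form, `[C:3](#[C:7][NH2:8])[CH:5]=[CH2:6]`, we see that C6 and C3 are separated only by C5. The product is `[C:3]1([C-:7]=[NH2+:8])=[CH:5][CH2:6]1`. A ring of three atoms has closed, made of C3, C5 and C6. As drawn, C6-C3 forms. C5-C6 drops to a single bond, and C5-C3 rises to a double bond inside the ring. C7-C3 drops to a single bond, and N8-C7 rises to a double bond, with a formal negative charge on C7 and a formal positive charge on N8. The reacting atoms at the transition state form that same ring of three.

What would one expect with only these drawings in hand? The forecaster reasoned that the small unsaturated ring and the divalent C7 should make the product costly. It reasoned that a transition state on the way to such a product should look like it, with the ring mostly closed. The forecaster held that only one bond forms and that no intermediate should appear. It expected ring closure and the build-up of the lone pair on C7 to develop jointly. The forecaster thought that the amino group would ease the climb, and it guessed the height by weighing that help against the cost of the ring.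

Now we walk the path, and we need our conventions: the level is B3LYP-D3(BJ)/def2-SVP in the gas phase and the energies are given in electronic energy, unless something else is named; a barrier is counted from the minimum at the reactant end of the path. Likewise, bond orders are Wiberg bond orders in the IAO basis and charges are IAO charges. The thing to watch is the gap between the methylene carbon and the alkyne carbon. The calculation gives a point in the middle of the stretch: at 52% of the stretch of the path in which the bonds change the electronic energy at B3LYP-D3(BJ)/def2-SVP in the gas phase is 50.0 kcal/mol above the minimum at the reactant end of the path, with C6-C3 at 1.92 Å (bond order 0.40). Where does the top lie? The calculation finds that the transition state comes at 68% of the stretch of the path in which the bonds change. On its position, the blind forecast that the transition state would be late holds: judged by how far the bond changes have come, the transition state is late. The climb comes out, by the calculation, as a barrier of 52.5 kcal/mol in electronic energy above the minimum at the reactant end of the path at B3LYP-D3(BJ)/def2-SVP in the gas phase. Beside it, on the same geometry, the calculation gives a barrier of 53.9 kcal/mol in electronic energy above the minimum at the reactant end of the path at ωB97M-V/def2-TZVP//B3LYP-D3(BJ)/def2-SVP in the gas phase. On the height, the blind forecast of 38.0 kcal/mol for the barrier in electronic energy above the minimum at the reactant end of the path at B3LYP-D3(BJ)/def2-SVP in the gas phase came out 14.5 kcal/mol too low.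

Beyond the top we keep our eyes on the same contact and ask where the ring stands near the product end. The calculation shows that at 97% of the stretch of the path in which the bonds change the electronic energy at B3LYP-D3(BJ)/def2-SVP in the gas phase is 47.6 kcal/mol above the minimum at the reactant end of the path, with C6-C3 at 1.62 Å (bond order 0.83). What remains is the form of the path as a whole, and here the blind forecast that the path would run in one stage holds: along the path the bonds change in one stage.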